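`O=[C:3]1[CH2:2][C@@:6](c2ccccc2)(c2ccc(F)cc2)[O:4]1`

The bonds to track are C2-C3, C6-O4, C2-C6 and O4-C3 in `O=[C:3]1[CH2:2][C@@:6](c2ccccc2)(c2ccc(F)cc2)[O:4]1>>O=[C:3]=[O:4].Fc1ccc([C:6](c2ccccc2)=[CH2:2])cc1`. As drawn, from left to right, this step is a loss of carbon dioxide from a beta-lactone ([2+2] cycloreversion to an alkene).

Start with the reactant, `O=[C:3]1[CH2:2][C@@:6](c2ccccc2)(c2ccc(F)cc2)[O:4]1`. It holds a four-membered ring of C3, C2, C6 and O4. C3 is the carbonyl carbon: it carries an exocyclic oxygen with no label, and its two ring bonds go to C2 and O4. O4 is the ring oxygen, bonded to C3 and C6, and it bears nothing else. C2 is a methylene carbon between C3 and C6, with two hydrogens as its only substituents. C6 is a quaternary carbon and the one stereocentre drawn. Its four bonds go to C2, O4, a phenyl group and a para-fluorophenyl group. So the two carbons of the ring that carry groups differ sharply: C6 bears two aryl groups, and C2 bears hydrogens alone.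

Now the products. `O=[C:3]=[O:4]` is carbon dioxide, made of C3, O4 and the unlabelled oxygen. `[CH2:2]=[C:6](c1ccccc1)c1ccc(F)cc1` is the alkene, with C2 and C6 as its two alkene carbons.

Going round the ring bond by bond: C2-C3 breaks, which parts the methylene carbon from the carbonyl carbon. C6-O4 breaks, which parts the diaryl carbon from the ring oxygen. These are the two bonds that break, and they share no atom. The other two ring bonds stay in place: C2-C6 rises to a double bond, and O4-C3 rises to a double bond. The ring is thus cut into two fragments of two atoms each, C3 with O4 and C2 with C6.

What stays put is worth writing down too. C2 keeps both hydrogens and ends as the methylene end of the alkene. C6 keeps the phenyl group and the para-fluorophenyl group, and as drawn in the alkene it is no longer a stereocentre. C3 keeps its exocyclic oxygen, and with O4 it now has two carbon-oxygen double bonds. Every atom of the reactant is found in one of the two products, and the step takes in no other molecule.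

Counted from the minimum at the reactant end of the path, the energies are electronic, at B3LYP-D3(BJ)/def2-SVP in the gas phase; how far a bond has come is measured by the share made of its change in Wiberg bond order from end to end of the path. 26.6 kcal/mol up to the saddle point, -17.7 kcal/mol from end to end of the path. The saddle point in numbers: C2-C3 1.66 Å (bond order 0.71) and C6-O4 2.30 Å (bond order 0.13). On the mean the two breaking bonds have come 55% of their way at the saddle point; the 142 steps of its class computed alike show a median of 59%, eight of ten between 57% and 60%: this step lies under the lower end of that span. Halved at the median of their reaction energies, -14.7 kcal/mol, these steps show a median of 59% at the saddle points of the more downhill half and of 59% in the other half: within a point of each other: in this class the two halves do not part; this step is of the more downhill half. Its class beside two others computed alike, in the order of their median reaction energies; each gives that median and the median of how far the bonds have come at the saddle points: a 1,3-dipolar cycloaddition of a nitrone to an alkyne, 223 steps: -43.3 kcal/mol, 31%; this step's class, 142 steps: -14.7 kcal/mol, 59%; a 1,3-dipolar cycloaddition of nitrous oxide to an alkene, 71 steps: +0.9 kcal/mol, 42%. Over the steps of this step's class the bond in C2-C3's place is the further along at the saddle point in 0 of every 100, the one in C6-O4's place in 98; in 2 the two are level or no call can be made; in this step C6-O4 is the further along. On a next step of this step's class allow for 2 points to either side of the class's median: eight of ten or more of its steps lie within that. On the same geometries the more reliable ωB97M-V/def2-TZVP gives this step a barrier of 34.0 kcal/mol. At ωB97M-V/def2-TZVP the median reaction energy for the 1,3-dipolar cycloaddition of nitrous oxide to an alkene would be about -5 kcal/mol in place of +0.9 kcal/mol, so over half of the steps counted for it are downhill, not uphill.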